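What sits on the reacting atoms? The reaction as drawn is `COCC(C)(C)[C@:4]1([Cl:5])[N:8]=[N:9]1>>COCC(C)(C)[C:4][Cl:5].[N:8]#[N:9]`. C4 carries the chlorine Cl5 and a neighbouring carbon with two methyl groups and a methoxymethyl group, and N8 and N9 carry no substituent.

As drawn, from left to right, this step is a loss of dinitrogen from a diazirine to a carbene.

Which molecule stands on the left? It is a single molecule holding a three-membered ring. The ring atoms are C4, N8 and N9, with a double bond between N8 and N9 and a single bond from C4 to each nitrogen.

What stands on the right? There are two molecules. In `COCC(C)(C)[C:4][Cl:5]`, C4 is bonded to two atoms, Cl5 and the carbon that bears the methyl groups. The other molecule, `[N:8]#[N:9]`, is dinitrogen, made of N8 and N9.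

Which bonds are gone and which are new? C4-N8 breaks and C4-N9 breaks, which takes both nitrogens off C4 and opens the ring. N8-N9 rises to a triple bond. No bond is drawn between atoms that were unbonded on the left.

A reaction energy is the difference between the separate, relaxed molecules of the two sides; only the level of the energy changes: the geometries are those of B3LYP-D3(BJ)/def2-SVP; the energies are electronic, in the gas phase.

At M06-2X/def2-TZVP this step's reaction energy is 12.2 kcal/mol; at ωB97M-V/def2-TZVP it is 10.0 kcal/mol: the reaction energy shifts by -2.2 kcal/mol.

Over 107 counted steps of this class, the same change of level shifts the reaction energy by -2.6 kcal/mol in the median, by -2.9 kcal/mol to -1.8 kcal/mol in eight of ten; this step is among those counted and lies inside that span.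

With a further step of this class in hand, take 2.6 kcal/mol off the value at M06-2X/def2-TZVP, and the result estimates its reaction energy at ωB97M-V/def2-TZVP, usually to within 0.8 kcal/mol, as far as that span reaches from the median; the margin is on the shift between the two levels alone, not on how accurate either level is.

This step by the rule: 12.2 kcal/mol less 2.6 kcal/mol comes to 9.6 kcal/mol, against 10.0 kcal/mol at ωB97M-V/def2-TZVP; 0.4 kcal/mol apart, inside the margin.

How often such an estimate holds was counted on some computed cases of the class; for further cases it may hold less often.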